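I look at `[H]/[N:3]=[C:6](/[CH:9]=[CH:2]\C)[N:8](C)N` and `C[CH:2]([CH:9]=[C:6]=[NH:3])[N:8](C)N`, and I start where the forecaster started. To the forecaster this was a shift of N8 along the chain from C6 over C9 to C2. The forecaster pictured the lone pair on N8 reaching for C2. It reasoned, mistakenly, that the electron pair of the old bond to C6 would be pushed into the pi system in the same motion; in that picture the pair stays on N8 as its new lone pair. A single cyclic rearrangement was therefore expected.

Let me fix what the drawings alone say. N8 carries a methyl group and an amino group. In the reactant it sits on C6, which also holds the imine nitrogen N3. C6 is joined to C9, and C9 is joined to C2, which bears a methyl group. N8-C2 forms. N8-C6 breaks. C9-C2 drops to a single bond. C6-C9 rises to a double bond. The reacting atoms N8, C6, C9 and C2 close a ring of four at the transition state.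

Now the forecaster's height. The forecaster reasoned that a small cyclic arrangement would be costly to reach. It thought that the conjugation between the amidine part and the alkene would be lost on the way, so the barrier should be high. The forecaster judged the groups on N8 and the methyl group on C2 to be mostly spectators, with effects that would roughly cancel.

Next its geometry. The forecaster thought the product less stable than the conjugated reactant, so the saddle point should resemble the product. It expected the breaking bond to be substantially stretched. It expected the forming bond to be fairly short already, and the two distances should come out nearly equal.

That is the forecast. I move to the calculation, geometry before energy.

I take the forming bond. The optimised saddle point has N8-C2 measuring 1.92 Å at the transition state, and the same bond ends as N8-C2 measuring 1.47 Å at the product end of the path. On this distance: the blind forecast of 2.00 Å for N8-C2 at the transition state was 0.08 Å too long, which counts as a hit.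

I turn to the breaking bond. It starts as N8-C6 measuring 1.40 Å at the reactant end of the path, and the saddle point shows N8-C6 measuring 1.55 Å at the transition state. The forecast of 1.95 Å for N8-C6 was 0.40 Å too long.

What moves at the saddle point? The structure has a single imaginary frequency of 553i cm-1. In that mode, of the stretching of the two forming and breaking bonds in the imaginary mode, N8-C2 makes up 98%.

How far have the bonds come? I need a convention here: the bond orders are of Wiberg's kind, in the IAO basis and the charges are IAO charges. By that count I find an N8-C2 bond order of 0.53 at the transition state and an N8-C6 bond order of 0.83. Put as progress, N8-C2 has covered 54% of the way to its product bond order, while N8-C6 has covered 25% of the way to its product bond order. And on average the two forming and breaking bonds stand at 39% of their change in bond order. As for the place of the saddle point on the path, the blind forecast that the transition state would be late does not hold: the transition state is early.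

The sequence comes next. Along the path N8-C2 changes before N8-C6. The path runs in two stages through a single transition state, with no minimum between them.

Only the energies are left. A note on what they mean: what follows is electronic energy at B3LYP-D3(BJ)/def2-SVP in the gas phase wherever nothing else is named, with each barrier counted from the minimum at the reactant end of the path. Between the two ends the calculation finds a reaction energy of 18.9 kcal/mol in electronic energy between the minima at the two ends of the path at B3LYP-D3(BJ)/def2-SVP in the gas phase. The climb to the four-membered saddle point is a barrier in electronic energy above the minimum at the reactant end of the path at B3LYP-D3(BJ)/def2-SVP in the gas phase that comes to 58.0 kcal/mol. For that height, the blind forecast of 42.0 kcal/mol for the barrier in electronic energy above the minimum at the reactant end of the path at B3LYP-D3(BJ)/def2-SVP in the gas phase was 16.0 kcal/mol too low.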